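`CC(=O)Oc1cccc(-[c:4]2[n:8][s:7][c:5](=O)[o:2]2)c1`

On the reacting ring, C4 carries a benzene ring and C5 carries a carbonyl oxygen, as the labelled reaction shows: `CC(=O)Oc1cccc(-[c:4]2[n:8][s:7][c:5](=O)[o:2]2)c1>>CC(=O)Oc1cccc([C:4]#[N+:8][S-:7])c1.O=[C:5]=[O:2]`. The step drawn here, read from left to right, is a loss of carbon dioxide from a 1,3,4-oxathiazol-2-one to a nitrile sulfide.

The starting molecule is `CC(=O)Oc1cccc(-[c:4]2[n:8][s:7][c:5](=O)[o:2]2)c1`. Its heterocycle is a five-membered ring that holds two carbons, one nitrogen, one sulfur and one oxygen. Going round it, the atoms run C4, N8, S7, C5, O2 and back to C4. C4 has no hydrogen: it is bonded to the benzene ring and to both ring neighbours, and with localised bonds it is doubly bonded to N8. N8 carries no substituent and sits between C4 and S7. S7 has two neighbours, N8 and C5. C5 is a carbonyl carbon, flanked by S7 and O2. O2 is the ring oxygen, linking C5 back to C4. On the benzene ring, an acetate ester stands meta to the carbon that bears C4. That ester is two atoms removed from nothing that changes: it appears unchanged on both sides of the arrow, and so does the benzene ring.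

C4-O2 breaks, which cuts the ring at the oxygen. S7-C5 breaks, which cuts it at the sulfur. The nitrogen-sulfur bond stays in place, and the carbonyl oxygen stays on C5. C5-O2 rises to a double bond.

Two molecules leave the ring behind. One is the open chain `CC(=O)Oc1cccc([C:4]#[N+:8][S-:7])c1`, where C4, still on the benzene ring, is drawn with a triple bond to N8, N8 bears a formal positive charge, and S7 stands at the end with a formal negative charge. The other is carbon dioxide, `O=[C:5]=[O:2]`, where C5 bears two double bonds, one of them to O2.

Counted from the reactant at its lowest located minimum; in this class one molecule passes through the saddle point; all at B3LYP-D3(BJ)/def2-SVP, geometries and harmonic frequencies too, as an ideal gas at 298.15 K and 1 atm. A Gibbs free energy of activation adds to the electronic barrier the changes in zero-point energy, thermal enthalpy and, times minus the temperature, entropy. The barrier goes from 34.0 kcal/mol in electronic energy to 30.3 kcal/mol in free energy: by -3.7 kcal/mol. By itself the entropy term is -2.1 kcal/mol: on one molecule's way to the saddle point, translation and nearly all rotation stay as they were. In the 197 reactions counted for this class the median correction is -3.4 kcal/mol, four in five from -4.0 kcal/mol to -2.9 kcal/mol; here it lies inside that range. For a further reaction of the class: its electronic barrier less 3.4 kcal/mol, margin 0.6 kcal/mol: enough in at least four of five counted reactions. 34.0 kcal/mol less 3.4 kcal/mol leaves 30.6 kcal/mol; computed: 30.3 kcal/mol; the gap, 0.3 kcal/mol, lies inside the margin. With the geometries unchanged, a better level, ωB97M-V/def2-TZVP, gives this step an electronic barrier of 41.6 kcal/mol.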